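Student: What happens along the path when these two molecules meet?

Tutor: Let us begin with the drawing and read it slowly: `C/[N+:1]([O-:5])=[CH:8]/c1ccc(Cl)cc1.C[C:2]#[C:4]CO>>C[N:1]1[O:5][C:4](CO)=[C:2](C)[C@H:8]1c1ccc(Cl)cc1`. Take the left partner. N1 carries a methyl group and a formal positive charge, and O5, bonded to N1, carries the formal negative charge. N1 is double-bonded to C8, and C8 holds one hydrogen and a para-chlorophenyl ring; the chlorine on that ring takes part in no bond that changes. Now the right partner. C2 and C4 are joined by a triple bond. C2 bears a methyl group, and C4 bears a hydroxymethyl group.

Next, look across the arrow. On the product side, N1, O5, C4, C2 and C8 make up a ring of five atoms, and the formal charges on N1 and O5 are gone. The new bonds in that ring are C8-C2 and O5-C4, so two bonds form. C4, with its hydroxymethyl group, is now bonded to O5, and C2, with its methyl group, is bonded to C8. C8-N1 drops to a single bond, and C2-C4 is drawn double where it was triple. C8 now carries four different groups, and the drawing gives it a defined configuration.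

As drawn, from left to right, this step is a 1,3-dipolar cycloaddition of a nitrone to an alkyne.

The drawing leaves open where the path reaches its top and how high that top is. A word on terms comes next: what follows is electronic energy at B3LYP-D3(BJ)/def2-SVP in the gas phase, with each barrier counted from the complex of the two partners, wherever nothing else is named. By bond order is meant the Wiberg bond order in the IAO basis, by charge the IAO charge. The path has a single stage.

Watch the pair C8 and C2, and the pair O5 and C4. In the calculation, at 3% of the stretch of the path in which the bonds change, the electronic energy at B3LYP-D3(BJ)/def2-SVP in the gas phase is 13.2 kcal/mol above the complex of the two partners, with C8-C2 at 2.61 Å (bond order 0.06), O5-C4 at 2.50 Å (0.06).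

Where does the transition state lie? The transition state comes at 41% of the stretch of the path in which the bonds change.

How high is the barrier at that saddle point? The calculation finds a 24.6 kcal/mol barrier at B3LYP-D3(BJ)/def2-SVP in the gas phase, in electronic energy, above the complex of the two partners. With the energy taken again on the same geometry, the figure is a 25.3 kcal/mol barrier at ωB97M-V/def2-TZVP//B3LYP-D3(BJ)/def2-SVP in the gas phase, in electronic energy, above the complex of the two partners.

How far have the two forming bonds come there? The two forming bonds have made 35% of their change in bond order at the transition state, on average: by that measure (under 40% early, over 60% late) it is early; where it lies on the way, in per cent of the stretch, is another measure.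

Return now to C8, C2, O5 and C4. On the computed path, at 41% of the stretch of the path in which the bonds change, the electronic energy at B3LYP-D3(BJ)/def2-SVP in the gas phase is 24.6 kcal/mol above the complex of the two partners, with C8-C2 at 2.12 Å (bond order 0.38), O5-C4 at 2.12 Å (0.32).

At 41% of that stretch the path is not yet at its end: the energy there lies 50.9 kcal/mol above the minimum at the product end of the path. The step comes with a reaction energy of -26.3 kcal/mol at B3LYP-D3(BJ)/def2-SVP in the gas phase, in electronic energy, between the minima at the two ends of the path.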